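At what point between reactants and product does this step pass its transition state? The reaction as drawn is `FC(F)(F)[C:9]#[N+:4][O-:7].O=C(C(F)(F)F)[C:6]1=[CH:3]CCC1>>O=C(C(F)(F)F)[C@:6]12CCC[C@H:3]1[O:7][N:4]=[C:9]2C(F)(F)F`. The step drawn here, read from left to right, is a 1,3-dipolar cycloaddition of a nitrile oxide to an alkene. Partner A is `[O-:7][N+:4]#[C:9]C(F)(F)F`, which bears N4, O7 and C9, and partner B is `O=C([C:6]1=[CH:3]CCC1)C(F)(F)F`, which bears C3 and C6.

In partner A, a triple bond joins C9 to N4, N4 bears a formal positive charge, O7 bears a formal negative charge, and C9 carries a trifluoromethyl group. Partner B is built on a five-membered carbon ring with a double bond between C6 and C3. C6 carries a carbonyl group whose carbon bears a second trifluoromethyl group, whereas C3 carries a hydrogen. The drawing asks for two new bonds: C9-C6 forms, and O7-C3 forms. As drawn, C6-C3 drops to a single bond, and C9-N4 drops to a double bond. The product holds a new five-membered ring, fused to the carbon ring of partner B.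

Which pairing of frontier orbitals lies closer in energy? In the calculation, the gap from the HOMO of partner A to the LUMO of partner B at B3LYP-D3(BJ)/def2-SVP, 6.0 eV, is smaller than the gap from the HOMO of partner B to the LUMO of partner A at B3LYP-D3(BJ)/def2-SVP, 6.5 eV.

What does the saddle point look like? The optimised structure has lengths of 2.27 Å for C9-C6 and 2.28 Å for O7-C3 at the transition state. The same two bonds appear as C9-C6 measuring 1.52 Å at the product end of the path and O7-C3 measuring 1.46 Å.

How far have the bonds changed at that point? Charges are IAO charges and bond orders are Wiberg bond orders in the IAO basis, at B3LYP-D3(BJ)/def2-SVP. The bond order of C9-C6 at the transition state, 0.25, and that of O7-C3, 0.23, are about the same. The bonds that the partners bring along stand at a C9-N4 bond order of 2.10 at the transition state, a C6-C3 bond order of 1.50 and an O7-N4 bond order of 1.44.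

Where does this place the saddle point between the two ends of the path? On average the two forming bonds stand at 26% of their change in bond order, and this is an early transition state.

Does an intermediate lie on the way? The path runs in one stage.

How high is the climb, and where does the step finish? Unless something else is named, an energy here is a free energy (harmonic, 1 atm) at ωB97M-V/def2-TZVP on geometries from B3LYP-D3(BJ)/def2-SVP in the gas phase and a barrier is counted from the complex of the two partners. The calculation gives a barrier that comes to 18.3 kcal/mol in free energy (harmonic, 1 atm) above the complex of the two partners at ωB97M-V/def2-TZVP//B3LYP-D3(BJ)/def2-SVP in the gas phase. The computed path closes with a reaction energy that comes to -39.8 kcal/mol in free energy (harmonic, 1 atm) between the minima at the two ends of the path at ωB97M-V/def2-TZVP//B3LYP-D3(BJ)/def2-SVP in the gas phase.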